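`CO[B:4](OC)[C@H:1]1[CH:7]=[CH:6][C:2](c2ccncc2)=[CH:9]1`

At the reactant end of the path, the boron atom B4 carries two methoxy groups and is bonded to C1, a ring carbon that also bears one hydrogen and is the only saturated atom of a five-membered ring of carbon atoms. C1 is joined to C7 and to C9. C7 is double-bonded to C6, C9 is double-bonded to C2, and the single bond C6-C2 links the two alkene units. C2 carries a pyridine ring, attached through the carbon opposite the ring nitrogen, and C7, C6 and C9 each carry one hydrogen. The step as drawn is `CO[B:4](OC)[C@H:1]1[CH:7]=[CH:6][C:2](c2ccncc2)=[CH:9]1>>CO[B:4](OC)[C@@H:7]1[CH:1]=[CH:9][C:2](c2ccncc2)=[CH:6]1`. The step drawn here, read from left to right, is a [1,5]-sigmatropic shift of a boryl group around a cyclopentadiene ring. The two sides of this step are mirror images of one molecule, which a drawing without stereo marks does not show: the step is degenerate.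

Comparing the two sides, B4-C7 forms and B4-C1 breaks, so boron passes from C1 to its ring neighbour C7. In the drawn ring, C7-C6 drops to a single bond and C6-C2 rises to a double bond, while C2-C9 drops to a single bond and C1-C9 rises to a double bond. C7 thus becomes the saturated ring carbon bearing boron and one hydrogen, C1 becomes an alkene carbon, the ring stays five-membered, and the pyridine ring stays on C2.

Energies are given in electronic energy at B3LYP-D3(BJ)/def2-SVP in the gas phase, unless something else is named, and a barrier is counted from the minimum at the reactant end of the path. Charges are IAO charges and bond orders are Wiberg bond orders in the IAO basis. The atoms to look at near the start of the stretch are B4, C7 and C1. 2% into the stretch of the path in which the bonds change, the electronic energy at B3LYP-D3(BJ)/def2-SVP in the gas phase stands at 2.2 kcal/mol above the minimum at the reactant end of the path; B4-C7 is 2.31 Å long (bond order 0.09), B4-C1 is 1.62 Å long (0.83).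

Where does the transition state lie? The transition state comes at 50% of the stretch of the path in which the bonds change. How far have the bond changes come at that point? Judged by how far the bond changes have come at the transition state, 50% on average (under 40% early, over 60% late), the transition state is central; the per cent of the stretch says where it lies on the way, which is another measure. How high is that transition state? The climb comes out as a 13.8 kcal/mol barrier in electronic energy above the minimum at the reactant end of the path at B3LYP-D3(BJ)/def2-SVP in the gas phase. Beside it stands a 14.0 kcal/mol barrier in electronic energy above the minimum at the reactant end of the path at ωB97M-V/def2-TZVP//B3LYP-D3(BJ)/def2-SVP in the gas phase. Along the path the bonds change in one stage.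

At the close of the stretch, the atoms to look at are again B4, C7 and C1. 99% into the stretch of the path in which the bonds change, the electronic energy at B3LYP-D3(BJ)/def2-SVP in the gas phase stands at 2.0 kcal/mol above the minimum at the reactant end of the path; B4-C7 is 1.62 Å long (bond order 0.83), B4-C1 is 2.31 Å long (0.09). At 99% of that stretch the path is not yet at its end: the energy there lies 2.1 kcal/mol above the minimum at the product end of the path. The balance of the step is a reaction energy of -0.1 kcal/mol in electronic energy between the minima at the two ends of the path at B3LYP-D3(BJ)/def2-SVP in the gas phase.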